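A: The problem as set. Given `C[N:6](C)[CH:1](C)[N:8]=[C:2]=N>>[H]/N=[C:2](/[N:8]=[CH:1]/C)[N:6](C)C`, how high is the barrier, and what is the reaction energy? On the convention: what follows is electronic energy at B3LYP-D3/TZVP in the gas phase wherever nothing else is named, with each barrier counted from the reactant as the data set optimised it on its own. The energies are the RGD1 data set's own, at B3LYP-D3/TZVP; the set assigned the saddle point to this reaction with a trained classifier and reports no path followed from it at a DFT level; bond orders and charges are ours, at B3LYP-D3(BJ)/def2-SVP on the data set's geometries.

B: Begin with the drawn structures. What is bonded to what?

A: In the reactant, C1 carries a methyl group, the dimethylamino nitrogen N6 and the nitrogen N8. N8 is doubly bonded to C2, and C2 is doubly bonded to a terminal nitrogen that bears a hydrogen. In the product, N6 sits on C2. C1 keeps its methyl group and its hydrogen.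

B: Which bonds change, then?

A: N6-C2 forms and C1-N6 breaks. N8-C2 drops to a single bond. C1-N8 rises to a double bond. The dimethylamino group has changed its carbon, and one molecule stands on each side.

B: And the shape of the saddle point?

A: C1, N8, C2 and N6 make a ring of four atoms, so the group is handed over within that ring.

B: What would one guess from the structures alone?

A: The forecaster reasoned that N6 should be a good nucleophile and C2 a strongly electrophilic centre. It reasoned that the methyl groups would steady positive charge growing on C1, which should ease the shift. Against that, the forecaster held that a four-membered ring and a full single bond to be broken should still cost energy. For the geometry, the forecaster expected the old bond to be only moderately stretched. It expected the new bond to be somewhat the shorter of the two, since bonding to C2 should come readily.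

B: Take the geometry. What does the saddle point show?

A: The calculation gives lengths of 1.56 Å for N6-C2 and 1.93 Å for C1-N6 at the transition state. For the new bond, the forecast of 1.95 Å for N6-C2 came out 0.39 Å too long. For the old bond, the forecast of 2.05 Å for C1-N6 came out 0.12 Å too long, which counts as a hit.

B: Lengths are one view. What of the bond orders?

A: A word on terms: by bond order is meant the Wiberg bond order in the IAO basis, by charge the IAO charge, at B3LYP-D3(BJ)/def2-SVP on the data set's geometries. The calculation gives a bond order of 0.81 for N6-C2 at the transition state and a bond order of 0.50 for C1-N6. The two ring bonds through N8 show a bond order of 1.31 for N8-C2 and a bond order of 1.31 for C1-N8.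

B: How far has each of the two bonds to N6 come?

A: As shares of the change: N6-C2 stands at 73% of its change in bond order, and C1-N6 stands at 50% of its change in bond order. On where the saddle point stands, the transition state is late.

B: Does charge sit on C1, where the forecaster pictured it?

A: The calculation gives a charge of 0.18 e on C1 at the transition state, beside a charge of 0.32 e on C2 and a charge of -0.15 e on N6.

B: Now the height.

A: The calculation gives a 41.0 kcal/mol barrier in electronic energy at B3LYP-D3/TZVP in the gas phase (above the reactant as the data set optimised it on its own). On the height, the blind forecast of 28.0 kcal/mol for the barrier in electronic energy at B3LYP-D3/TZVP in the gas phase (above the reactant as the data set optimised it on its own) came out 13.0 kcal/mol too low.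

B: And the two sides against each other?

A: The calculation gives a reaction energy of -4.9 kcal/mol in electronic energy at B3LYP-D3/TZVP in the gas phase (between the molecules of the two sides, each as the data set optimised it on its own). For the back reaction it gives a reverse barrier of 45.9 kcal/mol in electronic energy at B3LYP-D3/TZVP in the gas phase (above the product as the data set optimised it on its own).

In short: a barrier of 41.0 kcal/mol in electronic energy at B3LYP-D3/TZVP in the gas phase (above the reactant as the data set optimised it on its own); a reaction energy of -4.9 kcal/mol in electronic energy at B3LYP-D3/TZVP in the gas phase (between the molecules of the two sides, each as the data set optimised it on its own).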